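Which groups sit on or next to the reacting atoms? The structures as drawn carry the answer: `Clc1ccccc1[C:3]#[N+:2][S-:5].C[C:1]#[C:8]Br>>C[c:1]1[s:5][n:2][c:3](-c2ccccc2Cl)[c:8]1Br`. As drawn, from left to right, this step is a 1,3-dipolar cycloaddition of a nitrile sulfide to an alkyne.

What does the nitrile sulfide bring? It has a chain of three atoms, C3, N2 and S5. C3 is joined to N2 by a triple bond, and N2 carries a formal positive charge. S5 is a terminal sulfur with a formal negative charge and no other group on it. C3 bears a phenyl ring, and that ring has a chlorine on the carbon next to the one joined to C3.

What does the alkyne bring? Its two reacting carbons, C1 and C8, are joined by a triple bond. C1 bears a methyl group and C8 bears a bromine, and neither carbon has a hydrogen. The two ends of the alkyne differ, so the labels must be read to see which end meets which atom.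

Which atoms are joined? The labels pair S5 with C1, the carbon with the methyl group, and C3 with C8, the carbon with the bromine. Two bonds form: C3-C8 and S5-C1. C3-N2 and C8-C1 remain bonds between the same atoms, yet neither is drawn as a triple bond in the product. The sulfur-nitrogen bond is present on both sides of the arrow. No bond is drawn as breaking, and no atom leaves.

What is new in the product? It is a five-membered ring, an isothiazole, with sulfur and nitrogen side by side and no formal charge on either atom. Each of its three carbons keeps the substituent it came with.

Counted from the separated molecules; in this class two molecules meet at the saddle point; all at B3LYP-D3(BJ)/def2-SVP, geometries and harmonic frequencies too, as ideal gases at 298.15 K and 1 atm each. From electronic to Gibbs free energy a barrier adds three changes: zero-point energy, thermal enthalpy, and entropy times minus the temperature. A correction of +12.1 kcal/mol leads from 8.3 kcal/mol in electronic energy to 20.4 kcal/mol in free energy. By itself the entropy term is +11.8 kcal/mol: two molecules that moved freely are one unit at the saddle point, and that motion is now vibration. Four in five of 337 counted reactions of the class show a correction from +10.6 kcal/mol to +13.8 kcal/mol, median +12.0 kcal/mol; here it lies inside that range. What to try on a further reaction of the class: add 12.0 kcal/mol, allow a margin of 1.8 kcal/mol; at least four cases in five stayed inside that. Here: 8.3 kcal/mol plus 12.0 kcal/mol makes 20.3 kcal/mol, against 20.4 kcal/mol computed: 0.1 kcal/mol apart, inside the margin.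

How often such an estimate holds was counted on some computed cases of the class; for further cases it may hold less often.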